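`FC(F)(F)c1cccc([N:5]=[N+:7]=[N-:1])c1.O=C[CH:9]=[CH2:4]`

The azide carries its aryl ring on N5, and that ring has a trifluoromethyl group meta to the azide. N7 is the middle nitrogen and bears the formal plus charge. N1 stands at the open end of the chain, with the formal minus charge and nothing else attached. On the alkene, C9 holds one hydrogen and the aldehyde group, while C4 is a methylene end with two hydrogens. The reaction as drawn is `FC(F)(F)c1cccc([N:5]=[N+:7]=[N-:1])c1.O=C[CH:9]=[CH2:4]>>O=C[C@@H:9]1[N:5](c2cccc(C(F)(F)F)c2)[N:7]=[N:1][CH2:4]1`.

The step drawn here, read from left to right, is a 1,3-dipolar cycloaddition of an azide to an alkene.

Two bonds form. N5-C9 joins the nitrogen bearing the aryl ring to the carbon bearing the aldehyde group, and N1-C4 joins the open end of the azide to the methylene end. The product has a five-membered ring, and going round it one meets C9, N5, N7, N1 and C4. C9-C4 drops to a single bond. N5-N7 drops to a single bond as well. As drawn in the product, N7 and N1 are joined by a double bond, the formal charges are gone, and N5 has three single bonds, to the aryl ring, N7 and C9. C9 ends up with four different groups on it. The aldehyde group and the trifluoromethyl group are drawn alike on both sides.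

What the drawing leaves open is where the transition state lies on the path, how high it stands and how far the bond changes have come there.

Unless something else is named, an energy here is an electronic energy at B3LYP-D3(BJ)/def2-SVP in the gas phase and a barrier is counted from the complex of the two partners. The bond orders are of Wiberg's kind, in the IAO basis and the charges are IAO charges. The path has a single stage.

Where does the transition state lie? The transition state lies at 47% of the stretch of the path in which the bonds change.

How high does it stand? The calculation finds a 17.2 kcal/mol barrier at B3LYP-D3(BJ)/def2-SVP in the gas phase, in electronic energy, above the complex of the two partners, and beside it stands a 21.7 kcal/mol barrier at ωB97M-V/def2-TZVP//B3LYP-D3(BJ)/def2-SVP in the gas phase, in electronic energy, above the complex of the two partners.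

How far have the bond changes come at the transition state? Judged by how far the bond changes have come at the transition state, 38% on average (under 40% early, over 60% late), the transition state is early; the per cent of the stretch says where it lies on the way, which is another measure.

At the transition state the reacting atoms form a ring of five atoms, in the s-trans shape: the oxygen of the carbonyl group on C9 lies on the side of its bond to C9 away from the double bond C9-C4.

Now read N5-C9 and N1-C4 along the path. On the computed path, at 51% of the stretch of the path in which the bonds change, the electronic energy at B3LYP-D3(BJ)/def2-SVP in the gas phase is 17.1 kcal/mol above the complex of the two partners, with N5-C9 at 2.12 Å (bond order 0.35), N1-C4 at 1.97 Å (0.50).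

Stay with N5-C9 and N1-C4. Then, at 97% of that stretch the energy is -8.5 kcal/mol, with N5-C9 at 1.62 Å (bond order 0.86), N1-C4 at 1.51 Å (0.97).

In the calculation, the path goes on beyond the point at 97% of that stretch: the energy there is still 9.7 kcal/mol above the minimum at the product end of the path. The step has a reaction energy of -18.2 kcal/mol at B3LYP-D3(BJ)/def2-SVP in the gas phase, in electronic energy, between the minima at the two ends of the path.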